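`c1ccc([C:1]#[N+:6][CH2-:9])cc1.C[C:7]#[C:5]c1ccoc1`

Start with the bonds C1-C7 and C9-C5, and with whatever has to break, and read them off the reaction as drawn: `c1ccc([C:1]#[N+:6][CH2-:9])cc1.C[C:7]#[C:5]c1ccoc1>>C[C:7]1=[C:5](c2ccoc2)[CH2:9][N:6]=[C:1]1c1ccccc1`. The step drawn here, read from left to right, is a 1,3-dipolar cycloaddition of a nitrile ylide to an alkyne. What do you have on the left? One molecule is the ylide: a phenyl ring on C1, a triple bond from C1 to N6, and a single bond from N6 to C9, a methylene end with two hydrogens. N6 carries the formal plus charge and C9 the formal minus charge. The other molecule is the alkyne: a methyl group on C7, a triple bond from C7 to C5, and on C5 a furan ring, attached through a ring carbon that has one carbon between it and the ring oxygen. And on the right? You find one molecule with no formal charges, built on a five-membered ring of four carbons and one nitrogen. Which bonds are new? C1-C7 forms, joining the phenyl-bearing carbon of the ylide to the methyl-bearing carbon of the alkyne. C9-C5 forms as well, joining the methylene end to the furan-bearing carbon. Which bonds are gone? None: the step as drawn breaks no bond. C7-C5 is triple on the left and double on the right, and the carbon-nitrogen bond at C1 is also triple on the left and double on the right. The comparison is of electronic energies in the gas phase; one set of geometries, optimised at B3LYP-D3(BJ)/def2-SVP, serves both levels; each reaction energy is taken between the separate, relaxed molecules of the two sides. For this step the calculation gives a reaction energy of -89.9 kcal/mol at B3LYP-D3(BJ)/def2-SVP and of -84.6 kcal/mol at B3LYP-D3(BJ)/def2-TZVP; the shift is +5.3 kcal/mol. In this class, with 296 steps counted, shifts run from +5.1 kcal/mol to +6.4 kcal/mol in eight cases of ten, with a median of +5.6 kcal/mol; this step is among those counted and lies inside that span. With a further step of this class in hand, add 5.6 kcal/mol to the value at B3LYP-D3(BJ)/def2-SVP, and the result estimates that step's reaction energy at B3LYP-D3(BJ)/def2-TZVP, usually to within 0.8 kcal/mol, as far as that span reaches from the median; such a margin covers the move from one level to the other and says nothing of the error left at the second. For this step the rule yields -89.9 kcal/mol plus 5.6 kcal/mol, that is -84.3 kcal/mol; the calculation at B3LYP-D3(BJ)/def2-TZVP has -84.6 kcal/mol, a gap of 0.3 kcal/mol, inside the margin.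

How often such an estimate holds was counted on some computed cases of the class; for further cases it may hold less often.

This step's reaction energy is better taken from ωB97M-V/def2-TZVP, which on the same geometries gives -94.0 kcal/mol.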